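What the forecaster could see was the drawn reaction and the bonds that change, along with the level, the medium and the question asked. What it could not see was any number from the calculation. The step as drawn is `F[C:5](=[CH2:6])[CH2:4][CH2:2][C:7](c1ccccc1)=[CH2:1]>>F[C:5]([CH2:6][CH2:1][C:7](c1ccccc1)=[CH2:2])=[CH2:4]`.

As drawn, from left to right, this step is a Cope rearrangement.

The molecules on the two sides of this step are the same, though atoms have changed places: the step is degenerate.

Which bonds are involved? Reading the drawing, C4-C2 breaks and C6-C1 forms. C6-C5 drops to a single bond, and C7-C1 drops to a single bond. C5-C4 rises to a double bond, and C2-C7 rises to a double bond. The fluorine stands on C5 and the phenyl group on C7, the two inner carbons of the six-carbon array.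

How high should the barrier be? The forecaster pictured the six carbons in a boat, with the two allyl halves eclipsed over one another. That arrangement should pay for the eclipsing and for a repulsion between C5 and C7. Conjugation with the phenyl ring was expected to lower the barrier somewhat.

How long should the partial bonds be? Substituents on the inner carbons were expected to stabilise radical character there. The forecaster reasoned that this would shift the transition state toward a tighter structure. The phenyl group should do this strongly by delocalising the partial radical on C7 into the ring, and the fluorine should do it weakly through its lone pairs. Both partial bonds should then be shorter than in the unsubstituted parent.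

Where should the transition state sit? The forecaster reasoned that the degeneracy should give C4-C2 and C6-C1 the same length at the saddle point, and that the transition state would sit midway along the path, in a central position.

Now the calculation, and the energies come next. The level is PBE0-D3(BJ)/def2-TZVP//B3LYP-D3(BJ)/def2-SVP in the gas phase, the energies are given in free energy (harmonic, 1 M) and a barrier is counted from the minimum at the reactant end of the path, unless something else is named. This step's numbers are for its boat transition state. Between the two ends, the calculation arrives at a reaction energy that comes to 0.1 kcal/mol between the minima at the two ends of the path, in free energy (harmonic, 1 M) at PBE0-D3(BJ)/def2-TZVP//B3LYP-D3(BJ)/def2-SVP in the gas phase. The climb between them is the real question. The barrier in free energy (harmonic, 1 M) above the minimum at the reactant end of the path in the gas phase, always with the saddle point and the minima on both sides as optimised at B3LYP-D3(BJ)/def2-SVP, comes to 38.0 kcal/mol at B3LYP-D3(BJ)/def2-SVP, 42.5 kcal/mol at M06-2X/6-31G(d), 44.3 kcal/mol at ωB97X-D/6-311+G(d,p), 44.5 kcal/mol at ωB97X-D/def2-TZVP and 39.1 kcal/mol at PBE0-D3(BJ)/def2-TZVP. The blind forecast of 34.0 kcal/mol for the barrier in free energy (harmonic, 1 M) above the minimum at the reactant end of the path at PBE0-D3(BJ)/def2-TZVP//B3LYP-D3(BJ)/def2-SVP in the gas phase came out 5.1 kcal/mol too low.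

What form does the path take? The path runs in one stage.

What happens to the bond that breaks? The optimised structures have C4-C2 at 1.55 Å at the reactant end of the path, then C4-C2 at 2.13 Å at the transition state. The forecast of 1.85 Å for C4-C2 came out 0.28 Å too short.

And the bond that forms? The path shows C6-C1 at 2.14 Å, then C6-C1 at 1.54 Å at the product end of the path. The blind forecast of 1.85 Å for C6-C1 at the transition state came out 0.29 Å too short. C6-C1 at the transition state, 2.14 Å, and C4-C2, 2.13 Å, are about the same.

What do the atoms at the ends of these two bonds carry? By bond order is meant the Wiberg bond order in the IAO basis, by charge the IAO charge, at B3LYP-D3(BJ)/def2-SVP. The terminal carbon of the fluorine-bearing alkene has C6 with a charge of -0.37 e at the reactant end of the path, then C6 with a charge of -0.31 e at the transition state. Its neighbour across the chain has C4 with a charge of -0.26 e at the reactant end of the path, then C4 with a charge of -0.31 e at the transition state. On the phenyl side the calculation places C1 with a charge of -0.30 e at the reactant end of the path, then C1 with a charge of -0.26 e at the transition state. The last of the four carbons has C2 with a charge of -0.23 e at the reactant end of the path, then C2 with a charge of -0.25 e at the transition state.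

How far along is the saddle point? The two partial bonds stand as C6-C1 with a bond order of 0.45 and C4-C2 with a bond order of 0.46. The same structure holds C5-C4 with a bond order of 1.41 and C2-C7 with a bond order of 1.39. Beside them stand C6-C5 with a bond order of 1.41 and C7-C1 with a bond order of 1.41. C6-C1 has covered 45% of the way to its product bond order, and C4-C2 has covered 54% of the way to its product bond order. The two forming and breaking bonds have made 50% of their change in bond order on average. The blind forecast that the transition state would be central holds: the saddle point is central.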